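Let us put the step on the board: `COC(=O)[CH:2]=[N+:9]=[N-:7].CC(C)[C:8]#[C:6]C>>COC(=O)[C@@H:2]1[N:9]=[N:7][C:8](C(C)C)=[C:6]1C`.

Start with what sits on the reacting atoms. C2 carries one hydrogen and the methyl ester group, and it is bound to N9, which is bound to the terminal N7. In the alkyne, C8 carries the isopropyl group and C6 carries a methyl group, and C6-C8 is drawn as a triple bond. The ester group stands on the carbon end of the diazo unit, and the two ends of the alkyne differ in their alkyl groups: isopropyl on C8, methyl on C6.

The step drawn here, read from left to right, is a 1,3-dipolar cycloaddition of a diazo compound to an alkyne.

Reading across the arrow, we see two new bonds: C2-C6 forms, and N7-C8 forms. C2, N9, N7, C8 and C6 make up a ring of five atoms in the product. C2-N9 drops to a single bond, and C6-C8, triple on the left, is drawn double on the right. In the product the ester group sits on C2, a ring carbon that still holds its hydrogen; the methyl group sits on the neighbouring C6, and the isopropyl group sits on C8, which is joined to N7.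

That much the drawing gives us. Two things stay open on this board: the height of the climb and the place of the transition state on the way.

Before any number enters, energies are given in electronic energy at B3LYP-D3(BJ)/def2-SVP in the gas phase and a barrier is counted from the complex of the two partners, unless something else is named. Also, the bond orders are of Wiberg's kind, in the IAO basis.

Take the four atoms C2, C6, N7 and C8 as we walk along the path from the reactant end. The point at 24% of the stretch of the path in which the bonds change has an electronic energy at B3LYP-D3(BJ)/def2-SVP in the gas phase of 23.9 kcal/mol above the complex of the two partners, with 2.41 Å for C2-C6 (bond order 0.18), 2.30 Å for N7-C8 (0.19).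

Where does the transition state lie? 34% of the stretch of the path in which the bonds change lies before the transition state.

How high does it stand? The calculation gives a barrier of 25.1 kcal/mol at B3LYP-D3(BJ)/def2-SVP in the gas phase, in electronic energy, above the complex of the two partners. Beside it stands a barrier of 26.9 kcal/mol at ωB97M-V/def2-TZVP//B3LYP-D3(BJ)/def2-SVP in the gas phase, in electronic energy, above the complex of the two partners.

And how does the transition state grade by its bonds? Judged by how far the bond changes have come at the transition state, 28% on average (under 40% early, over 60% late), the transition state is early; the per cent of the stretch says where it lies on the way, which is another measure. The path has a single stage.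

What stands at C2-C6 and N7-C8 further along the stretch? The point at 76% of the stretch of the path in which the bonds change has an electronic energy at B3LYP-D3(BJ)/def2-SVP in the gas phase of 2.0 kcal/mol below the complex of the two partners, with 1.78 Å for C2-C6 (bond order 0.82), 1.79 Å for N7-C8 (0.80). From the point at 76% of that stretch the energy has 32.9 kcal/mol yet to fall to the minimum at the product end of the path. The step comes out with a -34.9 kcal/mol reaction energy at B3LYP-D3(BJ)/def2-SVP in the gas phase, in electronic energy, between the minima at the two ends of the path.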